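`Clc1ccc([C:2]([CH:9]=[C:7]=[O:3])=[O:10])cc1.C[C:4](C(F)(F)F)=[O:8]>>C[C@@:4]1(C(F)(F)F)[O:10][C:2](c2ccc(Cl)cc2)=[CH:9][C:7](=[O:3])[O:8]1`

`CC(C)C[C:2](=[O:10])[CH:9]=[C:7]=[O:3].C[C:4](C(F)(F)F)=[O:8]>>CC(C)C[C:2]1=[CH:9][C:7](=[O:3])[O:8][C@@:4](C)(C(F)(F)F)[O:10]1`

As drawn, from left to right, either reaction is a [4+2] cycloaddition of an alpha-oxoketene with a carbonyl compound to a 1,3-dioxin-4-one.

The single change between the two structures is the group on C2: the 4-chlorophenyl member carries a benzene ring with chlorine para to its point of attachment, and the isobutyl member carries a methylene carbon bonded to a carbon with two methyl groups. In each member, one reactant holds the ketene unit, with C9 doubly bonded to C7 and C7 doubly bonded to O3. C9 is also bonded to the ketone carbon C2, which is doubly bonded to O10. The other reactant is the same ketone in both members: C4 is doubly bonded to O8 and carries a methyl group and a trifluoromethyl group. In both reactions two bonds form, O10-C4 and C7-O8, and none breaks. O10-C2, C9-C7 and C4-O8 each drop to a single bond, and C2-C9 rises to a double bond. The changed group sits on C2, which forms no new bond; C2 stands next to O10, one end of the new O10-C4 bond. Each product is a six-membered ring of two oxygen atoms and four carbon atoms. The ring runs through C4, O10, C2, C9, C7 and O8, with O3 as a carbonyl oxygen on C7, the varied group on C2, and the methyl and trifluoromethyl groups on C4.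

Either member's barrier starts from the separated molecules; two barriers that lie 1.0 kcal/mol or less apart count as too close to call; electronic energy and the gas phase hold for every barrier here; no structure is optimised anew for either level: the geometries are those of B3LYP-D3(BJ)/def2-SVP.

The 4-chlorophenyl member comes to a barrier of 5.2 kcal/mol at M06-2X/def2-TZVP, the isobutyl member to one of 4.3 kcal/mol; the gap, 0.9 kcal/mol, is too close to call.

At ωB97M-V/def2-TZVP the barrier is 3.6 kcal/mol for the 4-chlorophenyl member and 2.5 kcal/mol for the isobutyl member, a gap of 1.1 kcal/mol with the isobutyl member as the lower.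

With the change of level the 4-chlorophenyl member's barrier moves by -1.6 kcal/mol and the isobutyl member's by -1.8 kcal/mol: the gap (the isobutyl member's barrier less the 4-chlorophenyl member's) goes from -0.9 kcal/mol to -1.1 kcal/mol and so moves by 0.2 kcal/mol.

With 628 pairs of 377 reactions of this class counted, by size, the median move is 1.3 kcal/mol for a barrier and 0.3 kcal/mol for a gap, and eight gaps of ten move by 0.6 kcal/mol or less; 302 of the pairs have a gap that is called at M06-2X/def2-TZVP: at ωB97M-V/def2-TZVP the order is kept in 245 of these, turned round in none and too close to call in 57; this pair is among those counted.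

As for a further pair of this class, take the gap at M06-2X/def2-TZVP as the estimate of the gap at ωB97M-V/def2-TZVP, usually to within 0.6 kcal/mol; against a gap's 0.3 kcal/mol, a barrier's own median move is 1.3 kcal/mol: twice as much or more; the 0.6 kcal/mol comes from the spread of the gaps' moves and holds nothing of the error of either level.

This pair's gap moves by 0.2 kcal/mol, within the 0.6 kcal/mol that eight of ten keep; at M06-2X/def2-TZVP the two are too close to call; at ωB97M-V/def2-TZVP the isobutyl member has the lower barrier.

How often such an estimate holds was counted on some computed cases of the class; for further cases it may hold less often.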